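`CC[C:8]#[N+:4][N-:1]C.OC[C:3]#[CH:6]>>CC[c:8]1[n:4][n:1](C)[c:3](CO)[cH:6]1`

`CC[C:8]#[N+:4][N-:1]C.C1CC1[C:3]#[CH:6]>>CC[c:8]1[n:4][n:1](C)[c:3](C2CC2)[cH:6]1`

The two reactions shown share their class: either one, taken from left to right as drawn, is a 1,3-dipolar cycloaddition of a nitrile imine to an alkyne.

Both the hydroxymethyl member and the cyclopropyl member start from the same nitrile imine: an ethyl group on C8, then C8-N4 drawn as a triple bond with a positive charge on N4, and N1 with a negative charge and a methyl group. The other molecule on the left-hand side is a terminal alkyne, with its triple bond between C3 and C6; C6 bears a hydrogen. On the right-hand side of each reaction stands one neutral molecule, a pyrazole, whose ring of five atoms runs C8, N4, N1, C3, C6. It has two new bonds: C8-C6 forms and N1-C3 forms, and these close the ring. The drawn triple bonds C8-N4 and C6-C3 are gone, and each of these atom pairs is now joined by a ring bond. The one group that changes is a methylene carbon bearing a hydroxyl group in the hydroxymethyl member, and a ring of three carbons joined through one of them in the cyclopropyl member. On both sides of each reaction it stands directly on C3, an atom whose bonds change, and in the ring that atom lies next to N1 and C6.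

What is compared throughout is the electronic reaction energy in the gas phase; reactants and products keep the structures optimised at B3LYP-D3(BJ)/def2-SVP, at whichever level their energy is computed; either member's reaction energy is a difference between the separate, relaxed molecules of the two sides: right-hand side less left-hand side; two reaction energies within 1.0 kcal/mol of each other are too close to call; otherwise the more negative one is named as the lower.

At B3LYP/def2-SVP the hydroxymethyl member shows a reaction energy of -108.1 kcal/mol, the cyclopropyl member one of -104.0 kcal/mol, so that the hydroxymethyl member lies 4.1 kcal/mol lower.

At B3LYP-D3(BJ)/def2-SVP, -114.9 kcal/mol is computed as the reaction energy of the hydroxymethyl member, -111.2 kcal/mol as that of the cyclopropyl member: a difference of 3.7 kcal/mol, and the hydroxymethyl member lies lower.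

The cyclopropyl member's reaction energy less the hydroxymethyl member's equals the energy of an exchange on paper, in which the cyclopropyl member's reaction runs forwards and the hydroxymethyl member's backwards.

The shifts from B3LYP/def2-SVP to B3LYP-D3(BJ)/def2-SVP are -6.8 kcal/mol (the hydroxymethyl member) and -7.2 kcal/mol (the cyclopropyl member): the difference goes from +4.1 kcal/mol to +3.7 kcal/mol, a change of 0.4 kcal/mol.

From 199 reactions of this class 190 pairs were formed and counted: the median sizes are 7.4 kcal/mol for the shift of a reaction energy and 0.5 kcal/mol for the change of a difference; in eight pairs out of ten the change stays at 1.1 kcal/mol or less; of 147 pairs with a lower member at B3LYP/def2-SVP, that member is still the lower at B3LYP-D3(BJ)/def2-SVP in 132, the other one in none, and the call is too close in 15; this pair was itself counted for the class.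

For a pair of the class that was not counted, take the difference at B3LYP-D3(BJ)/def2-SVP to be its value at B3LYP/def2-SVP: within 1.1 kcal/mol of that value eight times out of ten; the ranking is kept in 132 of 147 ranked pairs; single reaction energies are shifted at least twice as much, 7.4 kcal/mol against 0.5 kcal/mol in the median; whether either level is right in itself, these counts do not say.

For this pair the rule is off by 0.4 kcal/mol, a miss within the 1.1 kcal/mol that covers eight pairs in ten; the ranking is the same both times: the hydroxymethyl member lies lower at B3LYP/def2-SVP and at B3LYP-D3(BJ)/def2-SVP.

How often such an estimate holds was counted on some computed cases of the class; for further cases it may hold less often.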